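Groups at the reacting atoms, as drawn in `COC(=O)[N-:8][N+:5](C)=[CH2:3].CS[C:2]#[C:1]C>>COC(=O)[N:8]1[N:5](C)[CH2:3][C:1](C)=[C:2]1SC`: N8 carries a methoxycarbonyl group and the formal negative charge, N5 carries a methyl group and the formal positive charge, C3 is a methylene end with two hydrogens, C2 bears a methylthio group, and C1 bears a methyl group. The step drawn here, read from left to right, is a 1,3-dipolar cycloaddition of an azomethine imine to an alkyne. On the left stand two separate molecules. One is the open-chain azomethine imine, the chain N8, N5, C3, with a double bond between N5 and C3. The other is the alkyne, its triple bond between C1 and C2. On the right stands one neutral molecule, a five-membered ring of N8, N5, C3, C1 and C2. Two bonds form: C3-C1 joins the methylene end to the methyl-bearing alkyne carbon, and N8-C2 joins the nitrogen with the methoxycarbonyl group to the sulfur-bearing alkyne carbon. C3-N5 drops to a single bond. C1-C2 is a double bond in the ring. In the product, C2 holds N8 and the methylthio group, and C1 holds C3 and the methyl group. No atom leaves either molecule. By reaction energy is meant the difference between the separate, relaxed molecules of the two sides; the comparison is of electronic energies in the gas phase; only the level of the energy changes: the geometries are those of B3LYP-D3(BJ)/def2-SVP. At B3LYP/def2-SVP this step's reaction energy is -51.2 kcal/mol; at B3LYP-D3(BJ)/def2-SVP it is -61.4 kcal/mol; the shift is -10.2 kcal/mol. Over 137 counted steps of this class, shifts run from -9.4 kcal/mol to -6.8 kcal/mol in eight cases of ten, with a median of -7.9 kcal/mol; this step is among those counted and lies under that span. Given a further step of the class, take 7.9 kcal/mol off its reaction energy at B3LYP/def2-SVP to estimate the one at B3LYP-D3(BJ)/def2-SVP, usually to within 1.5 kcal/mol (how far the span above reaches from its median); the margin tells how well the one level can stand in for the other in this class, not how accurate either is. For this step the rule yields -51.2 kcal/mol less 7.9 kcal/mol, that is -59.1 kcal/mol; at B3LYP-D3(BJ)/def2-SVP the calculation gives -61.4 kcal/mol; the difference, 2.3 kcal/mol, is outside the margin.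

How often such an estimate holds was counted on some computed cases of the class; for further cases it may hold less often.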